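Question: how high is the barrier of the step below at each level of theory, and how far does each value stand from the level at which the geometry was found?

As drawn, the step is `COc1ccc(/[CH:8]=[CH:1]/[CH2:7][O:2][CH:5]=[CH2:4])cc1>>COc1ccc([C@H:8]([CH2:4][CH:5]=[O:2])[CH:1]=[CH2:7])cc1`. A benzene ring with a para methoxy group sits on C8, the only reacting carbon with a substituent other than hydrogen or a chain atom. C8 is double-bonded to C1, and C1 is joined to the methylene carbon C7. C7 carries the ether oxygen O2, and O2 carries C5, which is double-bonded to the terminal methylene carbon C4. Reading across to the product, C4-C8 is the new bond and O2-C7 breaks. C5-O2 rises to a double bond, which makes C5 an aldehyde carbon, and C7-C1 rises to a double bond. C4-C5 and C1-C8 each drop to a single bond. As drawn, from left to right, this step is a Claisen-type [3,3]-sigmatropic rearrangement of an allyl vinyl or allyl aryl ether, sulfide or amine.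

The saddle point and the minima on both sides were optimised at B3LYP-D3(BJ)/def2-SVP. At the saddle point the reacting atoms form a ring of six atoms, in a chair. Every other level named below is a single point on those geometries. What barrier does each level give, what reaction energy belongs to each, and how large is each shift?

For the energies, the level is B3LYP-D3(BJ)/def2-SVP in the gas phase, the energies are given in electronic energy and a barrier is counted from the reactant at its lowest located minimum, unless something else is named. The starting value is a barrier that comes to 27.8 kcal/mol above the reactant at its lowest located minimum, in electronic energy at B3LYP-D3(BJ)/def2-SVP in the gas phase. The single points open with a barrier that comes to 34.8 kcal/mol above the reactant at its lowest located minimum, in electronic energy at M06-2X/6-31G(d)//B3LYP-D3(BJ)/def2-SVP in the gas phase. With the basis set changed, the calculation has a barrier that comes to 34.8 kcal/mol above the reactant at its lowest located minimum, in electronic energy at M06-2X/def2-TZVP//B3LYP-D3(BJ)/def2-SVP in the gas phase. The remaining single point yields a barrier that comes to 31.3 kcal/mol above the reactant at its lowest located minimum, in electronic energy at PBE0-D3(BJ)/def2-SVP//B3LYP-D3(BJ)/def2-SVP in the gas phase.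

Now the whole step, from reactant to product. The optimised minima carry a -10.0 kcal/mol reaction energy between the reactant and the product, each at its lowest located minimum, in electronic energy at B3LYP-D3(BJ)/def2-SVP in the gas phase. The two single points that share a functional yield a -10.7 kcal/mol reaction energy between the reactant and the product, each at its lowest located minimum, in electronic energy at M06-2X/6-31G(d)//B3LYP-D3(BJ)/def2-SVP in the gas phase and a -9.7 kcal/mol reaction energy between the reactant and the product, each at its lowest located minimum, in electronic energy at M06-2X/def2-TZVP//B3LYP-D3(BJ)/def2-SVP in the gas phase. The remaining one arrives at a -11.0 kcal/mol reaction energy between the reactant and the product, each at its lowest located minimum, in electronic energy at PBE0-D3(BJ)/def2-SVP//B3LYP-D3(BJ)/def2-SVP in the gas phase.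

The shifts of the barrier come in the same order of levels. To begin with, set against B3LYP-D3(BJ)/def2-SVP, M06-2X/6-31G(d)//B3LYP-D3(BJ)/def2-SVP raises the barrier, counted from the reactant at its lowest located minimum, by 7.0 kcal/mol; both barriers are in electronic energy in the gas phase. Turning to the next basis set, set against B3LYP-D3(BJ)/def2-SVP, M06-2X/def2-TZVP//B3LYP-D3(BJ)/def2-SVP raises the barrier, counted from the reactant at its lowest located minimum, by 7.0 kcal/mol; both barriers are in electronic energy in the gas phase. Finally, set against B3LYP-D3(BJ)/def2-SVP, PBE0-D3(BJ)/def2-SVP//B3LYP-D3(BJ)/def2-SVP raises the barrier, counted from the reactant at its lowest located minimum, by 3.5 kcal/mol; both barriers are in electronic energy in the gas phase.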